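Notes to self, the step as drawn: `C[C@]1(C2CC2)C[C@H:2]2[N:9]=[N:6][C@:3]1(C)[N:5]=[N:4]2>>C[C@]1(C2CC2)C[CH:2]=[N:9][N:6]=[C:3]1C.[N:4]#[N:5]`.

The forecaster's first thought was that a very stable small molecule would be leaving, and that such a step should run strongly downhill. As drawn, from left to right, this step is a retro-Diels-Alder loss of dinitrogen from the bicyclic adduct of an azine and an alkene.

Reading the drawing: two azo bridges span C2 and C3, one through N4 and N5, the other through N9 and N6. C2 carries one hydrogen, and its other neighbours are N4, N9 and a ring methylene. C3 carries a methyl group, and its other neighbours are N5, N6 and a quaternary ring carbon. That quaternary carbon also bears a methyl group and the cyclopropyl group, and the methylene links it to C2. C3-N5 and N4-C2 break in the same step, and N4 and N5 leave as dinitrogen, with N4-N5 rising to a triple bond. In the ring that stays, C2-N9 and C3-N6 rise to double bonds, and N9-N6 drops to a single bond.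

The forecaster reasoned that so much driving force should give a low barrier for a bond-breaking step. The forecaster expected an early transition state with the two breaking bonds only moderately stretched. The forecaster argued that the fully substituted C3 would better carry electron deficiency or radical character as its bond stretched. It reasoned that C3-N5 would therefore be the longer bond at the transition state, and N4-C2 should stay shorter at its secondary carbon.

Geometry comes up now. The optimised structures have C3-N5 at 1.48 Å at the reactant end of the path, then C3-N5 at 1.83 Å at the transition state. The forecast of 2.08 Å for C3-N5 is 0.25 Å longer than the calculated value. On the other side of the leaving bridge, the calculation has N4-C2 at 1.47 Å at the reactant end of the path, then N4-C2 at 1.80 Å at the transition state. The forecast of 1.90 Å for N4-C2 is 0.10 Å longer than the calculated value and counts as a hit.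

Energies are the next thing to write down. Unless something else is named, an energy here is a free energy (harmonic, 1 atm) at ωB97M-V/def2-TZVP on geometries from B3LYP-D3(BJ)/def2-SVP in the gas phase, and a barrier is counted from the minimum at the reactant end of the path. For the step as drawn, the calculation arrives at a reaction energy of -46.7 kcal/mol in free energy (harmonic, 1 atm) between the minima at the two ends of the path at ωB97M-V/def2-TZVP//B3LYP-D3(BJ)/def2-SVP in the gas phase. The climb comes out as a barrier of 10.5 kcal/mol in free energy (harmonic, 1 atm) above the minimum at the reactant end of the path at ωB97M-V/def2-TZVP//B3LYP-D3(BJ)/def2-SVP in the gas phase. The blind forecast of 20.0 kcal/mol for the barrier in free energy (harmonic, 1 atm) above the minimum at the reactant end of the path at ωB97M-V/def2-TZVP//B3LYP-D3(BJ)/def2-SVP in the gas phase lies 9.5 kcal/mol over the calculated value.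

Now the shape of the path and the electrons along it. The path runs in one stage. The bond orders are of Wiberg's kind, in the IAO basis and the charges are IAO charges, at B3LYP-D3(BJ)/def2-SVP. The two breaking bonds show a C3-N5 bond order of 0.55 at the transition state and an N4-C2 bond order of 0.57. The leaving pair shows an N5-N4 bond order of 2.34. Around the ring that stays, the calculation has a C3-N6 bond order of 1.25, a C2-N9 bond order of 1.27 and an N9-N6 bond order of 1.54. The leaving nitrogens start with -0.12 e on N5 at the reactant end of the path and -0.12 e on N4. At the saddle point the charges on this pair read as -0.06 e on N5 at the transition state and -0.05 e on N4.

How far have the two breaking bonds come? C3-N5 has made 43% of its change in bond order, and N4-C2 has made 42% of its change in bond order. C3-N5 and N4-C2 are about equally far along at the transition state. The step has a synchronicity of 0.98 at the transition state. The blind forecast that the transition state would be early does not hold: the saddle point is central.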